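`COc1ccc([C:7]2=[CH:1][S:2][C@@H:6]2C)cc1>>COc1ccc(/[C:7]([CH:1]=[S:2])=[CH:6]\C)cc1`

`C[C@H:6]1[S:2][CH:1]=[C:7]1OC(F)(F)F>>C/[CH:6]=[C:7](\OC(F)(F)F)[CH:1]=[S:2]`

Read from left to right, both reactions drawn here are of one class: each is a four-electron ring opening of a 2H-thiete.

One group is all that changes between the two starting materials: C7 carries a 4-methoxyphenyl ring in the 4-methoxyphenyl member and a trifluoromethoxy group, bonded through its oxygen, in the trifluoromethoxy member. Each molecule is a four-membered ring made of S2, C1, C7 and C6. C7 and C1 share the ring double bond, and C1 bears one hydrogen. S2 is bonded to C1 and to C6, and C6 is a stereocentre bearing a methyl group and one hydrogen. The bond changes are the same in both reactions. S2-C6 is the one bond that breaks, and none forms. S2-C1 rises to a double bond, C7-C6 rises to a double bond, and C1-C7 drops to a single bond. The changed group stands on C7, which is not an end of the breaking bond: C7 is directly bonded to C6, the carbon that parts from S2. Each product is an open chain, a thioaldehyde with S2 at its end and C1 bearing its hydrogen. C7 keeps the varied group and is double-bonded to C6, which still bears the methyl group.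

Every barrier below is computed at B3LYP-D3(BJ)/def2-SVP in the gas phase; for either member a barrier is the height above the reactant at its lowest located minimum; the geometries come from B3LYP-D3(BJ)/def2-SVP for both kinds of energy, the harmonic frequencies from the same level; a gap is called only where it is larger than 1.0 kcal/mol; 298.15 K and 1 atm, ideal gas, are the conditions of the free energies.

In electronic energy, the 4-methoxyphenyl member has a barrier of 22.3 kcal/mol and the trifluoromethoxy member one of 21.0 kcal/mol; between the two lies a gap of 1.3 kcal/mol, the trifluoromethoxy member being the lower.

For the 4-methoxyphenyl member the barrier in free energy is 20.8 kcal/mol, for the trifluoromethoxy member it is 19.5 kcal/mol; the trifluoromethoxy member's is the lower by 1.3 kcal/mol.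

The change from electronic energy to free energy moves the 4-methoxyphenyl member's barrier by -1.5 kcal/mol and the trifluoromethoxy member's by -1.5 kcal/mol: taken as the trifluoromethoxy member's barrier less the 4-methoxyphenyl member's, the gap is -1.3 kcal/mol before the change and after, the same to the tenth.

With 114 pairs of 91 reactions of this class counted, 1.2 kcal/mol is the median size of a barrier's move and 0.2 kcal/mol that of a gap's; eight of ten gaps move by 0.5 kcal/mol or less; the order that is called in electronic energy, in 72 pairs, stands in free energy in 69, is turned round in none and is too close to call in 3; this pair is one of those counted.

When a further pair of the class is taken up, take the gap in electronic energy as the estimate of the gap in free energy, usually to within 0.5 kcal/mol; a barrier by itself moves by 1.2 kcal/mol in the median, at least twice as far as a gap (0.2 kcal/mol); how true the harmonic treatment is lies outside these numbers.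

This pair's gap moves by 0.0 kcal/mol, within the allowance of 0.5 kcal/mol; the order of the two holds, with the trifluoromethoxy member the lower in electronic energy as in free energy.

How often such an estimate holds was counted on some computed cases of the class; for further cases it may hold less often.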